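A: Start with what the forecaster could see. It had the two drawn structures, `[H]/N=C/C(C=O)/C=C\C` and `[H]/N=C/C=C/C(C)C=O`, the list of bonds that change, and the method and medium. It had no energy, no distance and no bond order.

B: And what do the structures say by themselves?

A: Take the labelled reaction, `[H]/N=C/[CH:8]([CH:1]=O)/[CH:3]=[CH:4]\C>>[H]/N=C/[CH:8]=[CH:3]/[CH:4](C)[CH:1]=O`. C8 bears the formyl carbon C1, the imine carbon and the alkene carbon C3. C4, at the other end of the alkene, bears a methyl group. C1-C8 breaks and C4-C1 forms. C3-C8 rises to a double bond, and C4-C3 drops to a single bond. No hydrogen moves, and neither drawn structure has a ring.

B: So the formyl group walks from one end of a three-carbon unit to the other. How did the forecaster get from there to a barrier?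

A: The forecaster reasoned that such a shift of a plain alkyl group would be very hard. It thought that a formyl group should differ, since the carbonyl pi system could interact with the allyl unit while the sigma bond is exchanged. The migrating carbon was expected to bridge both ends in a partly bonded arrangement. That should bring the barrier below the alkyl case, the forecaster argued, though it expected the step to stay costly.

B: And the geometry of the saddle point?

A: The forecaster reasoned that the product should be the more stable side, because the imine would become conjugated with the new double bond. It expected the bridging to keep the two partial bonds close in length, with the forming bond guessed to be the longer one. The transition state was expected to be central.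

B: Then to the calculation. Begin with the geometry. Which atoms take part?

A: The reacting atoms C1, C8, C3 and C4 form a ring of four atoms at the saddle point. The bond that gives way starts as C1-C8 at 1.53 Å at the reactant end of the path. In the optimised saddle point the same bond appears as C1-C8 at 2.18 Å at the transition state. On this distance, the forecast of 2.10 Å for C1-C8 was 0.08 Å too short, which counts as a hit.

B: And the new bond?

A: The optimised structure has C4-C1 at 2.14 Å. The forecast of 2.25 Å for C4-C1 was 0.11 Å too long, which counts as a hit. Set side by side, C4-C1 at the transition state, 2.14 Å, is shorter than C1-C8, 2.18 Å. When the shift is complete the geometry has C4-C1 at 1.53 Å at the product end of the path.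

B: Distances are one measure. How far have the bonds come electronically?

A: A word on definitions: charges are IAO charges and bond orders are Wiberg bond orders in the IAO basis, at B3LYP-D3(BJ)/def2-SVP. The migrating carbon is tied to both ends, as C4-C1 with a bond order of 0.35 at the transition state and C1-C8 with a bond order of 0.31. The allyl backbone shows C3-C8 with a bond order of 1.23 and C4-C3 with a bond order of 1.29.

B: As progress, what does that come to?

A: In the calculation C4-C1 stands at 35% of its change in bond order, and C1-C8 stands at 69% of its change in bond order. For the pair, the two forming and breaking bonds have made 52% of their change in bond order on average. Regarding where the saddle point lies, the blind forecast that the transition state would be central holds: the saddle point is central.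

B: Does the formyl carbon change its charge on the way?

A: The analysis assigns 0.27 e on C1 at the reactant end of the path and 0.26 e on C1 at the transition state. The carbon it leaves carries -0.18 e on C8 at the reactant end of the path and -0.24 e on C8 at the transition state.

B: Is there any resting point along the way?

A: On that, the path has a single stage.

B: Now the energies. By what convention?

A: Here unless something else is named, an energy here is an electronic energy at ωB97M-V/def2-TZVP on geometries from B3LYP-D3(BJ)/def2-SVP in the gas phase, and a barrier is counted from the minimum at the reactant end of the path. The two ends of the path are linked by a reaction energy of -2.4 kcal/mol in electronic energy between the minima at the two ends of the path at ωB97M-V/def2-TZVP//B3LYP-D3(BJ)/def2-SVP in the gas phase.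

B: How high is the climb, and does the method matter?

A: The level of the geometry itself yields a 49.4 kcal/mol barrier in electronic energy above the minimum at the reactant end of the path at B3LYP-D3(BJ)/def2-SVP in the gas phase. A second functional returns a 52.2 kcal/mol barrier in electronic energy above the minimum at the reactant end of the path at M06-2X/def2-TZVP//B3LYP-D3(BJ)/def2-SVP in the gas phase. The reference level of this discussion arrives at a 55.0 kcal/mol barrier in electronic energy above the minimum at the reactant end of the path at ωB97M-V/def2-TZVP//B3LYP-D3(BJ)/def2-SVP in the gas phase.

B: And the number the forecaster committed to?

A: For the height of the climb, the blind forecast of 38.0 kcal/mol for the barrier in electronic energy above the minimum at the reactant end of the path at ωB97M-V/def2-TZVP//B3LYP-D3(BJ)/def2-SVP in the gas phase was 17.0 kcal/mol too low.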